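Read as drawn, the reaction is `CO[C:4]1=[C:8](C)[C@H:7]2[C:3](C)=[CH:9][C@@H:2]1[O:6][C:5]2=O>>CO[c:4]1[cH:2][cH:9][c:3](C)[cH:7][c:8]1C.O=[C:5]=[O:6]`. The starting lactone of the methyl member is `CO[C:4]1=[C:8](C)[C@H:7]2[C:3](C)=[CH:9][C@@H:2]1[O:6][C:5]2=O`, and that of the trifluoromethyl member is `CO[C:4]1=[C:8](C)[C@H:7]2[C:5](=O)[O:6][C@@H:2]1[CH:9]=[C:3]2C(F)(F)F`. A six-membered carbon ring holds C2, C4, C8, C7, C3 and C9, and a lactone bridge of O6 and C5 spans C2 and C7. C4 bears a methoxy group and C8 bears a methyl group, and these two carbons are joined by a double bond. Two bonds break, C7-C5 and C2-O6, and the bridge leaves as carbon dioxide. The one change sits on C3, which carries a methyl group in one member and a trifluoromethyl group in the other. C3 neither gains nor loses a bond of its own: it is doubly bonded to C9 and singly bonded to C7. The varied group thus stands next to C7, an atom that gives up a bond.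

The forecaster pictured a transition state with some separation of charge. The leaving fragment would hold negative charge, and the positive charge developing at C2 would spread toward C8 and toward C3. The methoxy group on C4 was mistakenly thought to feed this charge already, though it sits on the middle carbon of the allyl unit C2-C4-C8 and cannot do so by resonance. On the forecaster's premise, a methyl group on C3 should act as a second, weaker donor and should lower the barrier. The forecaster reasoned that a trifluoromethyl group would withdraw density from that same carbon and would raise the barrier. The forecaster reasoned that neither effect would be large and that both would act in one direction. The forecaster concluded that the methyl member would have the lower barrier and that a gap of definite size would separate the two.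

The level here is ωB97M-V/def2-TZVP//B3LYP-D3(BJ)/def2-SVP in the gas phase and the kind of energy electronic energy, save where another is named; a barrier is measured from the reactant at its lowest located minimum. The blind forecast that the methyl member would have the lower barrier holds: the barrier in electronic energy above the reactant at its lowest located minimum at ωB97M-V/def2-TZVP//B3LYP-D3(BJ)/def2-SVP in the gas phase for the trifluoromethyl member, 20.9 kcal/mol, is higher than that for the methyl member, 19.2 kcal/mol. As to the size of the gap, the blind forecast of 2.5 kcal/mol for the gap by which the methyl member would lie below the other, both barriers taken in electronic energy above the reactant at its lowest located minimum at ωB97M-V/def2-TZVP//B3LYP-D3(BJ)/def2-SVP in the gas phase, came out 0.8 kcal/mol too large, which counts as a hit. In the calculation, the barrier in electronic energy above the reactant at its lowest located minimum at ωB97M-V/def2-TZVP//B3LYP-D3(BJ)/def2-SVP in the gas phase of the methyl member lies 1.7 kcal/mol below that of the trifluoromethyl member.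

The bond orders are of Wiberg's kind, in the IAO basis, at B3LYP-D3(BJ)/def2-SVP. The varied group stands beside C7, and C7-C5 is the bond to ask about at each transition state. For the pair of breaking bonds, at the transition state of the methyl member, C2-O6 is further along than C7-C5, and at the transition state of the trifluoromethyl member, C7-C5 is less advanced than C2-O6. Across the two members, the two members are about the same in the C7-C5 distance, the C2-O6 distance, the share of its change in bond order that C7-C5 has made and the share of its change in bond order that C2-O6 has made, all at the transition state. The transition state is early in both members.

The step ends at `COc1ccc(C)cc1C` or at `COc1ccc(C(F)(F)F)cc1C`, each with carbon dioxide. For the overall change, the reaction energy in electronic energy between the separate, relaxed molecules of the two sides at ωB97M-V/def2-TZVP//B3LYP-D3(BJ)/def2-SVP in the gas phase for the trifluoromethyl member, -47.4 kcal/mol, is lower than that for the methyl member, -43.4 kcal/mol. One further pair of barriers completes the case. The barrier in electronic energy above the reactant at its lowest located minimum at B3LYP-D3(BJ)/def2-SVP in the gas phase for the trifluoromethyl member, 15.7 kcal/mol, is higher than that for the methyl member, 14.4 kcal/mol.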